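`[NH:3]=[CH2:9]` and `C/[N:14]=[NH+:1]/[O-:8]` are the starting structures of the first reaction. `C[C-:7](C)/[O+:6]=[N:5]/O` and `[CH4:10]` are the starting structures of the second reaction.

Start with the imine. C9 is a methylene end with a double bond to N3, and N3 bears one hydrogen. Its partner is a chain of three heavy atoms with a methyl group at one end. The methyl group sits on N14, and N14 has a double bond to N1. N1 bears a hydrogen and the formal plus charge, and the oxygen on N1, O8, carries the formal minus charge.

Written out whole, the step runs `[NH:3]=[CH2:9].C/[N:14]=[NH+:1]/[O-:8]>>C[N:14]1[NH:3][CH2:9][O:8][NH:1]1`. The product is a five-membered ring, made of N14, N3, C9, O8 and N1 in that sequence. Two bonds form: N14-N3 forms between a nitrogen of the chain and the nitrogen of the imine, and C9-O8 forms between the methylene end and the oxygen. C9-N3 drops to a single bond, and N14-N1 drops to a single bond. The imine brings one carbon and one nitrogen into the ring, and the chain brings two nitrogens and the oxygen. The methyl group stays on N14, outside the ring, and the hydrogens stay on N3 and N1. The drawn product carries no formal charge. A ring of three nitrogens, one carbon and one oxygen now stands where there was no ring at the start.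

Turn to the second reaction. Its charged partner is also a chain of three heavy atoms. C7 carries two methyl groups and the formal minus charge. O6 is bonded to C7 and carries the formal plus charge, and it has a double bond on to N5. N5 bears a hydroxy group. The other partner is methane, with C10 as its carbon and H10 as one of its four hydrogens.

The whole step runs `C[C-:7](C)/[O+:6]=[N:5]/O.[CH4:10]>>C[C:7](C)([O:6][NH:5]O)[CH3:10]`. Two bonds form and one breaks: C7-C10 forms, C10-H10 breaks, and N5-H10 forms. Methane is cut in two across that one bond, its carbon going to one end of the chain and its hydrogen to the other. The remaining three hydrogens stay on C10, which is now a third methyl group on C7. O6 still links C7 to N5, and N5 bears the hydroxy group and the former H10. The product is an open chain with no ring and no formal charge.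

Read side by side, the drawings share a few things. Each reaction has one partner with a formal plus and a formal minus on neighbouring atoms, and each ends with those charges gone. In each, a chain of three heavy atoms takes up a new bond at both of its ends. Much else differs. The partner in the first reaction offers a double bond between carbon and nitrogen, and the partner in the second reaction offers a single bond between carbon and hydrogen. One product is a ring, the other an open chain.

Now look at where the bonds to hydrogen sit. In the first reaction every hydrogen keeps the atom it started on. In the second reaction H10 leaves C10 for N5. For the pair at hand, in the second reaction a hydrogen is among the atoms whose bonds form or break, in the first reaction none is; both start from two molecules and end as one; the two are paired because their electronic barriers lie within 5.0 kcal/mol, their heavy atoms within three, they share no molecule and are not of one class.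

A practical chemist reads the two drawings for what has to meet what: the methylene end and the oxygen, a nitrogen and a nitrogen, in the first reaction; a carbon and a carbon, a nitrogen and a hydrogen, in the second reaction.

The level is ωB97M-V/def2-TZVP on geometries from B3LYP-D3(BJ)/def2-SVP in the gas phase throughout; each barrier is counted from the separated molecules. Temperature 298.15 K; zero-point and thermal terms from a frequency calculation at B3LYP-D3(BJ)/def2-SVP. The first reaction's barrier in kcal/mol: electronic energy 23.6; with zero-point energy 25.9; enthalpy 24.5; free energy (harmonic, 1 atm) 37.8; free energy (low modes after Grimme, 1 M) 36.0. The barrier of the second reaction, kind by kind, in kcal/mol: 28.2 (electronic energy), 28.2 (with zero-point energy), 27.0 (enthalpy), 37.7 (free energy, harmonic, 1 atm), 35.9 (free energy, low modes after Grimme, 1 M). From 1 atm to 1 M both free-energy barriers fall by 1.9 kcal/mol at 298.15 K (RT ln 24.46): in each reaction two molecules become one saddle point. The low modes' treatment after Grimme moves the first reaction's barrier by about 0.0 and the second's by about 0.0 kcal/mol in the last step, apart from the standard state.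

The second reaction's barrier is the higher by 4.6 kcal/mol in electronic energy; in free energy (low modes after Grimme, 1 M) no more than 1.0 kcal/mol lies between the two. Zero-point energy gives +2.3, the step to enthalpy -0.2, the step to free energy +2.6 and the last step 0.0 kcal/mol to the first reaction's barrier less the second's: in sum +4.7 kcal/mol, from -4.6 kcal/mol in electronic energy to +0.1 kcal/mol in free energy (low modes after Grimme, 1 M); a plus raises the first reaction's barrier against the second's. Of the four steps the step to free energy moves the gap most; among pairs of this kind (a hydrogen at the changing bonds in one reaction alone; both from two molecules to one) chosen as this one is, computed alike, in which one step leads at all, it is that step in 42 of every 100. From enthalpy to free energy (harmonic, 1 atm) the first reaction's barrier shifts by +13.3 and the second reaction's by +10.7 kcal/mol; 2.6 kcal/mol lies between the two steps, and the higher one is the first reaction's. The first reaction's step from enthalpy to free energy (harmonic, 1 atm), +13.3 kcal/mol, by its parts: +10.4 from translation, +4.4 from rotation, -1.5 kcal/mol from vibrations. Of the second reaction's step of +10.7 kcal/mol from enthalpy to free energy (harmonic, 1 atm), translation gives +10.0, rotation +2.7, the vibrations -2.0 kcal/mol. 2.1 kcal/mol of what lies between the two steps comes from the motion of whole molecules (translation and rotation); in the vibrations the two steps differ by 0.5 kcal/mol or less; in 82 of 100 pairs of this kind in which this step leads the larger of the two differences comes from the motion of whole molecules. The zero-point step is the lower where a hydrogen is among the atoms whose bonds form or break, as in 67 of 100 pairs of this kind; here every pair of the kind is counted, whichever step leads, and only the two zero-point steps are compared.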